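`CC(=O)c1ccc([Se@@:7](=[O:2])[C@@H:3](C)[CH3:6])cc1`

Se7 carries O2 through a double bond, an aryl ring with a para acetyl group, and C3. C3 is a secondary carbon with two methyl groups, and one of them is C6, which holds H6.

Which bonds change? The reaction as drawn is `CC(=O)c1ccc([Se@@:7](=[O:2])[C@@H:3](C)[CH3:6])cc1>>CC(=O)c1ccc([Se:7][OH:2])cc1.C[CH:3]=[CH2:6]`. As drawn, from left to right, this step is a selenoxide syn elimination. H6-O2 forms, H6-C6 breaks and C3-Se7 breaks, while C6-C3 rises to a double bond.

What would the structures lead one to expect for the climb? The forecaster reasoned that the para acetyl group would make the selenium a better leaving group and the oxygen less basic. It judged that the elimination would be somewhat easier on balance because breaking C3-Se7 should be the more advanced part of the transition state. The forecaster expected the methyl group on C3 to ease the climb by stabilising partial positive character there. It assumed that long selenium-oxygen bonds would make the cyclic geometry comfortable.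

What would the exchange of bonds be worth? The forecaster reasoned that the new pi bond at C6-C3 and the new H6-O2 would pay for losing C3-Se7 and H6-C6. It thought that the selenium-oxygen bond would weaken to a single bond. It judged that the selenium product would be a weak and unstable species. The electronic energy was expected to end slightly downhill.

How high is the barrier? Energies are given in electronic energy at ωB97M-V/def2-TZVP//B3LYP-D3(BJ)/def2-SVP in the gas phase, unless something else is named, and a barrier is counted from the reactant at its lowest located minimum. The calculation gives a 25.5 kcal/mol barrier in electronic energy above the reactant at its lowest located minimum at ωB97M-V/def2-TZVP//B3LYP-D3(BJ)/def2-SVP in the gas phase. The blind forecast of 18.0 kcal/mol for the barrier in electronic energy above the reactant at its lowest located minimum at ωB97M-V/def2-TZVP//B3LYP-D3(BJ)/def2-SVP in the gas phase lies 7.5 kcal/mol under the calculated value.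

From what point is the climb counted? The path has a starting minimum of its own, and that zero carries a 25.5 kcal/mol barrier in electronic energy above the minimum at the reactant end of the path at ωB97M-V/def2-TZVP//B3LYP-D3(BJ)/def2-SVP in the gas phase.

What do other levels make of the same geometries? With the saddle point and the minima on both sides kept as optimised at B3LYP-D3(BJ)/def2-SVP, the barrier in electronic energy above the reactant at its lowest located minimum in the gas phase comes to 17.1 kcal/mol at B3LYP-D3(BJ)/def2-SVP, 19.1 kcal/mol at B3LYP/6-31G(d), 19.7 kcal/mol at B3LYP-D3(BJ)/6-31G(d), 22.9 kcal/mol at ωB97X-D/def2-SVP and 25.5 kcal/mol at ωB97M-V/def2-TZVP.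

Each shift can then be taken singly. In electronic energy in the gas phase, the change from B3LYP-D3(BJ)/def2-SVP to B3LYP/6-31G(d)//B3LYP-D3(BJ)/def2-SVP raises the barrier, counted from the reactant at its lowest located minimum, by 2.0 kcal/mol. Next, in electronic energy in the gas phase, the change from B3LYP-D3(BJ)/def2-SVP to B3LYP-D3(BJ)/6-31G(d)//B3LYP-D3(BJ)/def2-SVP raises the barrier, counted from the reactant at its lowest located minimum, by 2.6 kcal/mol. Finally, in electronic energy in the gas phase, the change from B3LYP-D3(BJ)/def2-SVP to ωB97X-D/def2-SVP//B3LYP-D3(BJ)/def2-SVP raises the barrier, counted from the reactant at its lowest located minimum, by 5.8 kcal/mol.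

Where does the step lead? The step has a reaction energy of -5.2 kcal/mol in electronic energy between the minima at the two ends of the path at B3LYP-D3(BJ)/def2-SVP in the gas phase. It also shows a reaction energy of -2.6 kcal/mol in electronic energy between the minima at the two ends of the path at ωB97M-V/def2-TZVP//B3LYP-D3(BJ)/def2-SVP in the gas phase. The two sides come to a reaction energy of 4.1 kcal/mol in electronic energy between the separate, relaxed molecules of the two sides at ωB97M-V/def2-TZVP//B3LYP-D3(BJ)/def2-SVP in the gas phase. The blind forecast of -3.0 kcal/mol for the reaction energy in electronic energy between the separate, relaxed molecules of the two sides at ωB97M-V/def2-TZVP//B3LYP-D3(BJ)/def2-SVP in the gas phase lies 7.1 kcal/mol under the calculated value.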